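`C[N+:8](=[CH2:6])[N-:4]C(=O)C(F)(F)F.COC[C:5]#[CH:3]`

Student: If I swap the trifluoromethyl group on C5 for a methoxymethyl group, what happens to the barrier and to the two new bonds?

Tutor: Let us begin from the drawing, with the methoxymethyl member: `C[N+:8](=[CH2:6])[N-:4]C(=O)C(F)(F)F.COC[C:5]#[CH:3]>>COC[C:5]1=[CH:3][N:4](C(=O)C(F)(F)F)[N:8](C)[CH2:6]1`. Here `[CH2:6]=[N+:8](C)[N-:4]C(=O)C(F)(F)F` meets `[CH:3]#[C:5]COC`, and in the trifluoromethyl member the same partner meets `[CH:3]#[C:5]C(F)(F)F`. Nothing else differs. Read the labels: the methylene carbon C6 bonds to C5, and N4 bonds to C3. C6-N8 drops to a single bond, and C3-C5 drops from a triple to a double bond. The product `COCC1=CN(C(=O)C(F)(F)F)N(C)C1` holds a five-membered ring.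

The group that varies stands directly on C5, an atom that gains a bond in this step. That placing opens several questions. How high is the barrier in each member? Does C6-C5, the bond at the carbon carrying the group, stand at a different point in the two transition states? And how do the two members compare in the way the bonds change and in where the step ends?

Take the barrier now. Unless something else is named, an energy here is an electronic energy at ωB97M-V/def2-TZVP on geometries from B3LYP-D3(BJ)/def2-SVP in the gas phase and a barrier is counted from the separated molecules. In the calculation, going from the trifluoromethyl member to the methoxymethyl member raises the barrier in electronic energy above the separated molecules at ωB97M-V/def2-TZVP//B3LYP-D3(BJ)/def2-SVP in the gas phase by 2.7 kcal/mol, from 7.7 kcal/mol to 10.4 kcal/mol.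

Next, the transition states, one bond at a time. Bond orders are Wiberg bond orders in the IAO basis, at B3LYP-D3(BJ)/def2-SVP. The transition state is early in both members. Begin with C6-C5, the bond that reaches the carbon where the change was made. C6-C5 stands at 26% of its change in bond order at the transition state of the trifluoromethyl member, and C6-C5 stands at 31% of its change in bond order at the transition state of the methoxymethyl member.

Then comes N4-C3, on the other carbon of the triple bond, and with it the mean share of the two forming bonds. The two members are about the same in the mean share of their change in bond order that the two forming bonds have made and the share of its change in bond order that N4-C3 has made, all at the transition state. Inside the trifluoromethyl member, how do the two bonds stand against each other? At the transition state of the trifluoromethyl member, C6-C5 and N4-C3 are about equally far along.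

How evenly do the bond changes run across the two members? The synchronicity at the transition state of the trifluoromethyl member, 0.91, is larger than that at the transition state of the methoxymethyl member, 0.83.

Where does each member end once the ring has closed? The reaction energy in electronic energy between the separate, relaxed molecules of the two sides at ωB97M-V/def2-TZVP//B3LYP-D3(BJ)/def2-SVP in the gas phase for the trifluoromethyl member, -65.8 kcal/mol, is lower than that for the methoxymethyl member, -60.2 kcal/mol.

The calculation also has barriers at the geometry's own level: the barrier in electronic energy above the separated molecules at B3LYP-D3(BJ)/def2-SVP in the gas phase for the trifluoromethyl member, 1.8 kcal/mol, is lower than that for the methoxymethyl member, 3.9 kcal/mol.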